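To the forecaster, the step was a shift of one hydrogen between two neighbouring ring carbons. The drawn structures show as much: in `O=c1cc[cH:3][cH:5]o1` the atom H3 sits on C3, and in `[O-]C1=CC=[C+:3][CH2:5]O1` it sits on C5, the carbon attached to the ring oxygen. C3-H3 breaks and C5-H3 forms, and the three reacting atoms make up a ring of three at the saddle point. In the product as drawn, C5 carries two hydrogens, C3 carries none and bears a formal positive charge, and the exocyclic oxygen bears a formal negative charge.

The forecaster reasoned that a conjugated ring would be traded for one with a carbon of carbene type at C3. It thought that this site would draw only limited support from the adjoining double bond and the oxygen-bearing carbon. The forecaster concluded that the step should cost a great deal of energy. It reasoned further that the reverse shift, a hydrogen moving back onto such a carbon, should need very little activation of its own, so the forward barrier was expected to lie only slightly above the reaction energy. The forecaster inferred that the transition state would be late. For the geometry, the forecaster pictured a bridging hydrogen that should stand closer to the carbon it joins than to the carbon it leaves.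

The geometry comes before the energy. The calculation gives C3-H3 measuring 1.09 Å at the reactant end of the path, and the located saddle point has C5-H3 at 1.20 Å and C3-H3 at 1.54 Å at the transition state. At the far end the calculation gives C5-H3 measuring 1.11 Å at the product end of the path. The saddle point carries a single imaginary frequency of 760i cm-1, and of the stretching of the two forming and breaking bonds in the imaginary mode, C3-H3 makes up 87%. As for the course of the path, the path runs in one stage.

How far each bond has gone is a matter of bond orders, and here bond orders are Wiberg bond orders in the IAO basis and charges are IAO charges, at B3LYP-D3(BJ)/def2-SVP. The calculation gives a C5-H3 bond order of 0.64 at the transition state and a C3-H3 bond order of 0.25. The bond between the two carbons shows a C5-C3 bond order of 1.34. In terms of progress, C5-H3 stands at 71% of its change in bond order, and C3-H3 stands at 75% of its change in bond order. The calculation further gives a synchronicity of 0.97 at the transition state, and at the transition state, C3-H3 and C5-H3 are about equally far along. The charges describe the migrating atom: the calculation assigns H3 with a charge of 0.16 e at the reactant end of the path and H3 with a charge of 0.24 e at the transition state. For the carbon that gives up the hydrogen it assigns C3 with a charge of -0.22 e at the reactant end of the path and C3 with a charge of -0.22 e at the transition state.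

The question of height remains. A convention is needed for it: barriers are counted from the minimum at the reactant end of the path; unless something else is named they are given in electronic energy, in the gas phase, at M06-2X/def2-TZVP//B3LYP-D3(BJ)/def2-SVP. The calculation gives a barrier of 81.2 kcal/mol in electronic energy above the minimum at the reactant end of the path at M06-2X/def2-TZVP//B3LYP-D3(BJ)/def2-SVP in the gas phase. Beside it stands a reaction energy of 77.8 kcal/mol in electronic energy between the minima at the two ends of the path at M06-2X/def2-TZVP//B3LYP-D3(BJ)/def2-SVP in the gas phase. What the choice of functional does to the height can be read from three single points: on this one geometry the barrier in electronic energy above the minimum at the reactant end of the path in the gas phase comes to 82.8 kcal/mol at B3LYP-D3(BJ)/def2-SVP, 78.3 kcal/mol at ωB97M-V/def2-TZVP and 81.2 kcal/mol at M06-2X/def2-TZVP.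

The guesses can now be taken one at a time. On the height, the blind forecast of 75.0 kcal/mol for the barrier in electronic energy above the minimum at the reactant end of the path at M06-2X/def2-TZVP//B3LYP-D3(BJ)/def2-SVP in the gas phase came out 6.2 kcal/mol too low. On the place of the saddle point along the path, the blind forecast that the transition state would be late holds: the transition state is late. On the bond to the receiving carbon, the blind forecast of 1.25 Å for C5-H3 at the transition state came out 0.05 Å too long, which counts as a hit. On the bond to the carbon that is left, the forecast of 1.40 Å for C3-H3 came out 0.14 Å too short, which counts as a hit.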